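Seeing `C=C[N:3]=[N+:1]=[N-:9].CO[C:6]1=[CH:7]CCC1=O>>C=C[N:3]1[N:1]=[N:9][C@@H:7]2CCC(=O)[C@:6]12OC`, the forecaster reasoned that the methoxy group on C6 should make C7 the electron-rich end of the double bond. It reasoned that the ketone next to C6 would pull density from that carbon.

As drawn, from left to right, this step is a 1,3-dipolar cycloaddition of an azide to an alkene

Partner A is `C=C[N:3]=[N+:1]=[N-:9]`, which bears N1, N3 and N9, and partner B is `CO[C:6]1=[CH:7]CCC1=O`, which bears C6 and C7

Reading the drawing, the vinyl group sits on N3, the methoxy group and the ketone carbon sit on C6, and C7 carries one hydrogen while C6 carries none. Two bonds form: N3-C6 and N9-C7. The product has a new five-membered ring made of N3, N1, N9, C7 and C6, fused to the original five-membered ring, and C6 ends up as a quaternary center.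

Back to the forecast. The forecaster expected N3 to act as the nucleophilic end of the azide and to pair with C6. N9 was expected to act as the electrophilic end and to attach to C7. N3-C6 should lag behind N9-C7 on account of the quaternary center growing at C6. At the saddle point N9-C7 should be the shorter distance, and N3-C6 should be noticeably longer.

For the barrier, the forecaster reasoned that conjugation with the ketone would damp the nucleophilicity of the enol ether. It reasoned that the push-pull polarization would still ease the barrier relative to a plain alkene. It also thought the vinyl group on N3 would stabilize the azide and raise the barrier somewhat. For the look of the saddle point, the forecaster concluded that the transition state should be early, since both forming bonds would still be beyond bonding distance.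

Now to the calculation, geometry to start with. The optimised saddle point has N3-C6 measuring 2.33 Å at the transition state.

The forecast of 2.30 Å for N3-C6 proved 0.03 Å too short, which counts as a hit.

The partner distance in the same structure is N9-C7 measuring 1.96 Å.

The forecast of 2.10 Å for N9-C7 proved 0.14 Å too long, which counts as a hit.

For scale, the calculation has N3-C6 measuring 1.47 Å at the product end of the path and N9-C7 measuring 1.48 Å.

Next, by bond order is meant the Wiberg bond order in the IAO basis, by charge the IAO charge, at B3LYP-D3(BJ)/def2-SVP. How far have the forming bonds come? The saddle point carries a bond order of 0.20 for N3-C6 at the transition state and a bond order of 0.47 for N9-C7. In terms of progress, N3-C6 stands at 21% of its change in bond order, and N9-C7 stands at 47% of its change in bond order. On average the two forming bonds stand at 34% of their change in bond order.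

The blind forecast that the transition state would be early holds: the transition state is early.

Inside the two partners, the bonds in play stand at a bond order of 1.36 for N3-N1 at the transition state, a bond order of 1.33 for C6-C7 and a bond order of 2.04 for N1-N9. Along the path the bonds change in one stage, and at the transition state, N9-C7 is further along than N3-C6. The saddle point also has a synchronicity of 0.61 at the transition state.

What about charge between the partners? Partner A has taken up 0.14 e of charge at the transition state, and partner B has given up 0.14 e of charge at the transition state. On the frontier orbitals, the gap from the HOMO of partner A to the LUMO of partner B at B3LYP-D3(BJ)/def2-SVP, 5.3 eV, and the gap from the HOMO of partner B to the LUMO of partner A at B3LYP-D3(BJ)/def2-SVP, 5.2 eV, are about the same.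

Energies come at the end of these notes. The level is ωB97M-V/def2-TZVP//B3LYP-D3(BJ)/def2-SVP in the gas phase, the energies are given in electronic energy and a barrier is counted from the complex of the two partners, unless something else is named.

Between the two ends, the calculation has a -21.5 kcal/mol reaction energy in electronic energy between the minima at the two ends of the path at ωB97M-V/def2-TZVP//B3LYP-D3(BJ)/def2-SVP in the gas phase.

For the climb to the saddle point, it gives a 22.6 kcal/mol barrier in electronic energy above the complex of the two partners at ωB97M-V/def2-TZVP//B3LYP-D3(BJ)/def2-SVP in the gas phase.

The blind forecast of 18.0 kcal/mol for the barrier in electronic energy above the complex of the two partners at ωB97M-V/def2-TZVP//B3LYP-D3(BJ)/def2-SVP in the gas phase proved 4.6 kcal/mol too low.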